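In `CC/[CH:6]=[N+:7](/C)[CH2-:5].CO/[CH:4]=[CH:9]/C>>CC[C@@H:6]1[N:7](C)[CH2:5][C@@H:9](C)[C@@H:4]1OC` C6-C4 forms and C5-C9 forms as new bonds, C6-N7 drops to a single bond, and C4-C9 drops to a single bond. As drawn, from left to right, this step is a 1,3-dipolar cycloaddition of an azomethine ylide to an alkene. The azomethine ylide `[CH2-:5]/[N+:7](C)=[CH:6]\CC` offers a chain of three atoms: C5 is a methylene end with a formal negative charge, N7 carries the formal positive charge and a methyl group, and C6 carries a hydrogen and an ethyl group. The alkene `C/[CH:9]=[CH:4]/OC` offers two atoms: C4 carries a methoxy group and a hydrogen, C9 carries a methyl group and a hydrogen, and the methoxy and methyl groups are drawn trans to each other. The product `CC[C@H:6]1[C@@H:4](OC)[C@H:9](C)[CH2:5][N:7]1C` is a neutral pyrrolidine, a five-membered ring of N7, C5, C9, C4 and C6. Its nitrogen N7 keeps the methyl group as an amine nitrogen, and C6, C4 and C9 are stereocentres standing in a row along the ring. At the saddle point in the calculation, the reacting atoms form a ring of five atoms, and the arrangement is endo, with methyl as the reference group. The structures are the gas-phase ones throughout, and a solvent model is laid on them in single-point calculations; barriers are heights above the separated molecules; the barriers told here are electronic energies, all at B3LYP-D3(BJ)/def2-SVP. The barrier of this step is 3.5 kcal/mol in the gas phase, 4.5 kcal/mol in a conductor-like polarizable continuum model of toluene, a shift of +1.0 kcal/mol with the change of medium. Looking at all 112 counted steps of this class, the median of the shifts is +1.3 kcal/mol, and +1.0 kcal/mol to +1.9 kcal/mol is the span of eight in ten; this step, itself counted, lies at the lower edge of that span. When a further step of the class is taken up, the estimate of the barrier in the conductor-like model of toluene is the value in the gas phase plus 1.3 kcal/mol; that estimate has a margin of 0.6 kcal/mol, the span's greatest distance from the median; what the margin covers is the shift's spread among the counted steps, not a model's error. Taking this step as the case, 3.5 kcal/mol plus 1.3 kcal/mol is 4.8 kcal/mol; the calculation in the conductor-like model of toluene gives 4.5 kcal/mol, so that 0.3 kcal/mol lies between the two, inside the margin; the barrier in the gas phase, left as it is, lies 1.0 kcal/mol from the value computed in the conductor-like model of toluene.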